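In `C[Si](C)(C)C[C:5](=[CH2:7])[N-:4][N+:1]#[C:6]C`, a trimethylsilylmethyl group sits on C5, a methyl group sits on C6, and the terminal carbon C7 carries two hydrogens. In the trimethylsilylmethyl group, a silicon atom with three methyl groups is joined to C5 through a methylene carbon. C5 is doubly bonded to C7 and singly bonded to N4, which carries a formal negative charge. N4 is singly bonded to N1, which carries a formal positive charge and is triply bonded to C6. The atoms C7, C5, N4, N1 and C6 make up an open chain, with the methylene end C7 at one terminus and the methyl-bearing carbon C6 at the other. C6-C7 forms between these two termini. In the same step, C5-C7 drops to a single bond, N4-C5 rises to a double bond, and C6-N1 drops to a double bond. The product `C[Si](C)(C)C[C:5]1=[N:4][N:1]=[C:6](C)[CH2:7]1` is a neutral five-membered ring. In it, C7 is a methylene carbon linking C5 and C6, and N4 and N1 carry no formal charge.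

We have computed 36 reactions of this reaction's class ourselves and counted them into a card (a summary in numbers, counted over reactions of one class); as drawn, each of them is a 1,5-electrocyclisation of an N-vinyl nitrile imine; they all start from an N-vinyl nitrile imine with methyl on the nitrile carbon and a group on the vinyl carbon that bears nitrogen. Energies are electronic energies at ωB97M-V/def2-TZVP//B3LYP-D3(BJ)/def2-SVP in the gas phase; a barrier counts from the minimum at the reactant end of the path. Half of the card's barriers lie under 14.4 kcal/mol, half over it; the middle eight tenths reach from 12.4 kcal/mol to 15.4 kcal/mol. The card checks itself: one member is left out and estimated by the median of the rest, and so each in turn; the mean miss is 0.9 kcal/mol, and 86% of the members are met within two kcal/mol. For this reaction the estimate, the median of the other members, is 14.4 kcal/mol. For this reaction the calculation gives a barrier of 13.5 kcal/mol. Held against the range that eight in ten of the card's barriers fill, this barrier lies inside it. The estimate came out 0.9 kcal/mol too high, a miss about as large as the card's mean error of 0.9 kcal/mol. At the saddle point, C6-C7 measures 2.40 Å to 2.48 Å in eight of ten of the card's reactions, 2.41 Å by the card's estimate and 2.42 Å in the calculation.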